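How high is the barrier for this step, and what does its transition state look like: `c1coc([C:2]2=[CH:9][CH:4]=[CH:1][C@H:5]2[SiH3:8])c1>>c1coc([C@@:2]2([SiH3:8])[CH:5]=[CH:1][CH:4]=[CH:9]2)c1`?

Let us start with what the forecaster had in front of it. It could see the structures, the bonds that change, the level, the medium and the question, and it saw no number from the calculation. So we read the drawing as it did. The reactant is a five-membered carbon ring with a furyl group on it. Si8 sits on the saturated ring carbon C5, and the furyl group sits on its ring neighbour C2. In the product, C2 carries both the silyl group and the furyl group. Si8-C5 breaks and Si8-C2 forms. C2-C9 and C4-C1 drop to single bonds, while C5-C1 and C9-C4 rise to double bonds.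

The step drawn here, read from left to right, is a [1,5]-sigmatropic shift of a silyl group around a cyclopentadiene ring.

The forecaster pictured silicon bridging C2 and C5 roughly symmetrically. It reasoned that a large and polarizable silicon would tolerate that partially bonded arrangement. The forecaster expected the furyl group to push the barrier up, since silicon would land on a quaternary carbon. It also reasoned that the conjugation between the furyl ring and the ring diene would be lost at C2, and it concluded that the step would be uphill in free energy. An uphill step should shift the transition state toward product, so the forecaster expected Si8-C2 to be slightly shorter than Si8-C5. The forecaster judged that the intrinsic shape of this kind of transition state would keep the two distances close, and it concluded that the transition state would be central. Both partial bonds should be stretched beyond a normal silicon-carbon single bond. For the barrier, the forecaster expected a value somewhat above that of the unsubstituted ring.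

Now for the climb itself: energies are given in free energy (harmonic, 1 M) at ωB97M-V/def2-TZVP//B3LYP-D3(BJ)/def2-SVP in the gas phase, unless something else is named, and a barrier is counted from the minimum at the reactant end of the path. The calculation gives a barrier in free energy (harmonic, 1 M) above the minimum at the reactant end of the path at ωB97M-V/def2-TZVP//B3LYP-D3(BJ)/def2-SVP in the gas phase that comes to 15.2 kcal/mol. The blind forecast of 17.0 kcal/mol for the barrier in free energy (harmonic, 1 M) above the minimum at the reactant end of the path at ωB97M-V/def2-TZVP//B3LYP-D3(BJ)/def2-SVP in the gas phase came out 1.8 kcal/mol too high, which counts as a hit. Next comes a 5.3 kcal/mol reaction energy in free energy (harmonic, 1 M) between the minima at the two ends of the path at ωB97M-V/def2-TZVP//B3LYP-D3(BJ)/def2-SVP in the gas phase.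

The saddle point between the two ends has a single imaginary frequency of 336i cm-1, and the path has a single stage. Look at the motion in that mode: of the stretching of the two forming and breaking bonds in the imaginary mode, Si8-C2 makes up 44%.

Now take the silicon's old bond. The optimised structures place Si8-C5 at 1.92 Å at the reactant end of the path and Si8-C5 at 2.20 Å at the transition state. The forecast of 2.29 Å for Si8-C5 came out 0.09 Å too long, which counts as a hit. For the new bond, the path has Si8-C2 at 1.95 Å at the product end of the path and Si8-C2 at 2.16 Å at the transition state. The forecast of 2.24 Å for Si8-C2 came out 0.08 Å too long, which counts as a hit. Side by side, Si8-C2 at the transition state, 2.16 Å, is shorter than Si8-C5, 2.20 Å.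

Lengths are one measure, and for the others, by bond order is meant the Wiberg bond order in the IAO basis, by charge the IAO charge, at B3LYP-D3(BJ)/def2-SVP. Around the ring stand a bond order of 1.39 for C5-C1 at the transition state and a bond order of 1.49 for C9-C4. The other two ring bonds show a bond order of 1.26 for C2-C9 and a bond order of 1.41 for C4-C1. Among the charges, the calculation has Si8 with a charge of 0.65 e at the reactant end of the path and Si8 with a charge of 0.69 e at the transition state. The carbon that gives up the silicon appears as C5 with a charge of -0.35 e at the reactant end of the path and C5 with a charge of -0.23 e at the transition state. The carbon that receives it appears as C2 with a charge of -0.02 e at the reactant end of the path and C2 with a charge of -0.11 e at the transition state.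

Last comes the look of the transition state, read from the two bonds to silicon, which show a bond order of 0.42 for Si8-C2 and a bond order of 0.39 for Si8-C5. Si8-C2 has made 54% of its change in bond order, and Si8-C5 has made 56% of its change in bond order. The two forming and breaking bonds have made 55% of their change in bond order on average. The blind forecast that the transition state would be central holds: this is a central transition state.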